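Take this step and look at nothing but the structures: `[CH:1]#[N+:5][CH2-:3].C[C:6](C(=O)C(F)(F)F)=[CH2:2]>>C[C@:6]1(C(=O)C(F)(F)F)[CH:1]=[N:5][CH2:3][CH2:2]1`. What would a forecaster think at that first glance? The forecaster thought that the carbanion-like end C3 should reach for the unsubstituted end C2.

The step drawn here, read from left to right, is a 1,3-dipolar cycloaddition of a nitrile ylide to an alkene.

Read the drawing with me: partner A is `[CH:1]#[N+:5][CH2-:3]`, which bears C1, C3 and N5, and partner B is `[CH2:2]=[C:6](C)C(=O)C(F)(F)F`, which bears C2 and C6. Two bonds form, C1-C6 and C3-C2. The product is a five-membered ring holding a carbon-nitrogen double bond. C6 carries a methyl group and a trifluoroacetyl group, while C2 carries only hydrogens.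

What did the forecaster build on that first thought? It reasoned that the highest occupied orbital of partner A should sit mainly on C3, which is probably mistaken, as in this nitrile ylide that orbital is usually held to be largest on C1. It reasoned too that the trifluoroacetyl group should drain partner B and leave the largest vacant-orbital coefficient on C2. The forecaster expected C3-C2 to be the dominant contact, so that bond should be much the further developed of the two. The forecaster argued that the two groups on C6 should stand in the way of C1. C1-C6 should therefore lag well behind.

And the height of the barrier? The forecaster assumed a high-lying partner A and a strongly activated partner B, so the orbital gap should be small and should hold the barrier down. It expected the saddle point to lie above the separated molecules. The forecaster concluded that the transition state would be early, and that it would look more like a complex of the two partners than like the ring.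

Now you can open the calculation, starting from the separate partners. It places the HOMO of partner A at -5.8 eV at B3LYP-D3(BJ)/def2-SVP and the LUMO of partner B at -2.4 eV at B3LYP-D3(BJ)/def2-SVP. On the other side stand the HOMO of partner B at -7.8 eV at B3LYP-D3(BJ)/def2-SVP and the LUMO of partner A at -0.5 eV at B3LYP-D3(BJ)/def2-SVP. How do the two pairings compare? The gap from the HOMO of partner B to the LUMO of partner A at B3LYP-D3(BJ)/def2-SVP, 7.4 eV, is larger than the gap from the HOMO of partner A to the LUMO of partner B at B3LYP-D3(BJ)/def2-SVP, 3.3 eV.

Next, the saddle point itself. The optimised structure has C1-C6 at 2.57 Å at the transition state. The forecast of 2.85 Å for C1-C6 turned out 0.28 Å too long. Turning to C3, the same structure has C3-C2 at 2.35 Å. The forecast of 2.20 Å for C3-C2 turned out 0.15 Å too short, which counts as a hit. Where do these two bonds end up? In the ring, the calculation has C1-C6 at 1.54 Å at the product end of the path and C3-C2 at 1.55 Å.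

What about energies? Unless something else is named, an energy here is an electronic energy at B3LYP-D3(BJ)/def2-TZVP on geometries from B3LYP-D3(BJ)/def2-SVP in the gas phase and a barrier is counted from the separated molecules. Take the two ends of the step to begin with: the calculation arrives at a -60.6 kcal/mol reaction energy between the separate, relaxed molecules of the two sides, in electronic energy at B3LYP-D3(BJ)/def2-TZVP//B3LYP-D3(BJ)/def2-SVP in the gas phase. How high is the climb to the saddle point? A second functional offers a barrier of 2.1 kcal/mol above the separated molecules, in electronic energy at ωB97X-D/def2-TZVP//B3LYP-D3(BJ)/def2-SVP in the gas phase. The climb out of the complex comes to a barrier of 4.3 kcal/mol above the complex of the two partners, in electronic energy at B3LYP-D3(BJ)/def2-TZVP//B3LYP-D3(BJ)/def2-SVP in the gas phase. And the home level yields a barrier of -0.7 kcal/mol above the separated molecules, in electronic energy at B3LYP-D3(BJ)/def2-TZVP//B3LYP-D3(BJ)/def2-SVP in the gas phase. The blind forecast of 6.5 kcal/mol for the barrier in electronic energy above the separated molecules at B3LYP-D3(BJ)/def2-TZVP//B3LYP-D3(BJ)/def2-SVP in the gas phase turned out 7.2 kcal/mol too high. Counted from the separated molecules this barrier is negative: the two first bind to a complex 5.0 kcal/mol below them, and the saddle point still lies below where they started.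

That leaves the look of the saddle point. By bond order is meant the Wiberg bond order in the IAO basis, by charge the IAO charge, at B3LYP-D3(BJ)/def2-SVP. How much charge has crossed between the partners? Partner A has given up 0.19 e of charge at the transition state, and partner B has taken up 0.19 e of charge at the transition state. What do the bonds look like there? The two new bonds show a C1-C6 bond order of 0.14 at the transition state and a C3-C2 bond order of 0.28. Two bonds already present in the partners stand at a C6-C2 bond order of 1.59 and an N5-C3 bond order of 1.43. How far has each new bond come? C1-C6 has made 14% of its change in bond order, and C3-C2 has made 26% of its change in bond order. The two forming bonds have made 20% of their change in bond order on average. The blind forecast that the transition state would be early holds: the saddle point is early. With the geometries unchanged, a better level, ωB97M-V/def2-TZVP, gives this step a reaction energy of -72.3 kcal/mol.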